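`C[C:4]#[N+:3][O-:1].O=C1C=CC(=O)N1C[CH:8]=[CH2:7]`

Two new bonds have to be made, C4-C7 and O1-C8, and no bond as drawn has to be broken outright. The first partner is `C[C:4]#[N+:3][O-:1]`, a chain in which a methyl group sits on C4, C4 is triply bonded to the positively charged N3, and N3 carries the negatively charged O1. The second partner is `O=C1C=CC(=O)N1C[CH:8]=[CH2:7]`, whose ring nitrogen bears a methylene group that leads to the terminal alkene C8 and C7. The product `C[C:4]1=[N:3][O:1][C@@H:8](CN2C(=O)C=CC2=O)[CH2:7]1` holds a new ring of five atoms, in which O1 is attached to the substituted carbon C8 and C4 to the former methylene end C7. In the drawn structures C4-N3 drops to a double bond. Likewise C7-C8 drops to a single bond. At the saddle point the reacting atoms form a ring of five atoms, made up of O1, N3, C4, C7 and C8.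

How high does this saddle point lie above the two molecules, and how does the number depend on the level at which it is evaluated? A convention is needed for that: the level is B3LYP-D3(BJ)/def2-SVP in the gas phase and the energies are given in electronic energy, unless something else is named; a barrier is counted from the separated molecules. The saddle point and the minima on both sides were optimised at that level only, and every other level enters as a single point on those structures. The geometry's own level yields a barrier of 6.2 kcal/mol in electronic energy above the separated molecules at B3LYP-D3(BJ)/def2-SVP in the gas phase. The ring closure comes with a reaction energy in electronic energy between the separate, relaxed molecules of the two sides at B3LYP-D3(BJ)/def2-SVP in the gas phase that comes to -47.2 kcal/mol.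

What does each of the other levels return for the same step? The level named without the correction term is taken next, and it delivers a barrier of 13.5 kcal/mol in electronic energy above the separated molecules at B3LYP/def2-SVP//B3LYP-D3(BJ)/def2-SVP in the gas phase. As a shift, set against B3LYP-D3(BJ)/def2-SVP, B3LYP/def2-SVP//B3LYP-D3(BJ)/def2-SVP raises the barrier, counted from the separated molecules, by 7.2 kcal/mol, both in electronic energy in the gas phase. Its companion value is a reaction energy in electronic energy between the separate, relaxed molecules of the two sides at B3LYP/def2-SVP//B3LYP-D3(BJ)/def2-SVP in the gas phase that comes to -39.3 kcal/mol.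

Next the basis set is exchanged, and the calculation finds a barrier of 9.7 kcal/mol in electronic energy above the separated molecules at B3LYP-D3(BJ)/def2-TZVP//B3LYP-D3(BJ)/def2-SVP in the gas phase. Here, set against B3LYP-D3(BJ)/def2-SVP, B3LYP-D3(BJ)/def2-TZVP//B3LYP-D3(BJ)/def2-SVP raises the barrier, counted from the separated molecules, by 3.4 kcal/mol, both in electronic energy in the gas phase. The two sides are then separated by a reaction energy in electronic energy between the separate, relaxed molecules of the two sides at B3LYP-D3(BJ)/def2-TZVP//B3LYP-D3(BJ)/def2-SVP in the gas phase that comes to -41.8 kcal/mol.

Two further levels keep the basis set of the geometry. One of them produces a barrier of 6.8 kcal/mol in electronic energy above the separated molecules at PBE0-D3(BJ)/def2-SVP//B3LYP-D3(BJ)/def2-SVP in the gas phase. For it, set against B3LYP-D3(BJ)/def2-SVP, PBE0-D3(BJ)/def2-SVP//B3LYP-D3(BJ)/def2-SVP moves the barrier, counted from the separated molecules, by 0.5 kcal/mol, which counts as about the same, both in electronic energy in the gas phase. The same level assigns the step a reaction energy in electronic energy between the separate, relaxed molecules of the two sides at PBE0-D3(BJ)/def2-SVP//B3LYP-D3(BJ)/def2-SVP in the gas phase that comes to -53.2 kcal/mol. The remaining level has a barrier of 10.5 kcal/mol in electronic energy above the separated molecules at ωB97X-D/def2-SVP//B3LYP-D3(BJ)/def2-SVP in the gas phase. In this case, set against B3LYP-D3(BJ)/def2-SVP, ωB97X-D/def2-SVP//B3LYP-D3(BJ)/def2-SVP raises the barrier, counted from the separated molecules, by 4.3 kcal/mol, both in electronic energy in the gas phase. The step itself is given a reaction energy in electronic energy between the separate, relaxed molecules of the two sides at ωB97X-D/def2-SVP//B3LYP-D3(BJ)/def2-SVP in the gas phase that comes to -52.7 kcal/mol. Outside that comparison, ωB97M-V/def2-TZVP, which benchmarks usually find more accurate, gives this step a reaction energy of -52.6 kcal/mol on the same geometries. ωB97M-V/def2-TZVP also gives this step a barrier of 11.4 kcal/mol, though it may overshoot there.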